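`C1CC1[N+:1](=[CH2:8])[O-:6].N#CC[CH:5]=[CH2:4]`

Bonds to make: C8-C5 and O6-C4, both read off `C1CC1[N+:1](=[CH2:8])[O-:6].N#CC[CH:5]=[CH2:4]>>N#CC[C@H:5]1[CH2:8][N:1](C2CC2)[O:6][CH2:4]1`. The step drawn here, read from left to right, is a 1,3-dipolar cycloaddition of a nitrone to an alkene.

The nitrone partner has three things on N1: a double bond to the methylene carbon C8, a single bond to O6, and a cyclopropyl group, a ring of three carbons that stands outside the labelled change. Formal charges are drawn on this molecule, plus on N1 and minus on O6. C8 bears two hydrogens beside its bond to N1. O6 is terminal, bonded to N1 alone.

The alkene partner is a chain with a cyano group at one end and a carbon-carbon double bond at the other. C4 is the methylene end of that double bond, with two hydrogens. C5 is the inner alkene carbon: it bears one hydrogen and a cyanomethyl group, a methylene carbon linking it to the cyano group. The triple bond of the cyano group stands as drawn on both sides of the arrow.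

Now the changes. C8 of the nitrone meets C5 of the alkene, and C8-C5 forms. O6 meets C4, and O6-C4 forms. C8-N1 drops to a single bond, and C5-C4 drops to a single bond. N1-O6 is drawn as a single bond on both sides of the arrow. No bond breaks as drawn. At the saddle point of the calculation the reacting atoms form a ring of five atoms, exo.

The product has a new five-membered ring holding N1, O6, C4, C5 and C8, with the oxygen bonded directly to the nitrogen. N1 is neutral here and keeps its cyclopropyl group, and O6 carries no formal charge. C5 is a stereocentre, drawn with one configuration, and bears the cyanomethyl group.

Counted from the separated molecules: electronic energies, gas phase, geometries from B3LYP-D3(BJ)/def2-SVP throughout. At B3LYP/def2-SVP this step's barrier is 15.9 kcal/mol, at B3LYP-D3(BJ)/def2-SVP 8.7 kcal/mol: a move by -7.2 kcal/mol. That move has a median of -8.6 kcal/mol in its class (299 steps computed alike) and runs from -10.1 kcal/mol to -7.3 kcal/mol in eight of ten: this step lies over the upper end of that span. Add the class's median to a barrier at B3LYP/def2-SVP: in eight of ten or more of these steps the sum lay within 1.5 kcal/mol of the barrier at B3LYP-D3(BJ)/def2-SVP; on a next step of the class allow for as much. On this step itself 15.9 kcal/mol with the median added gives 7.3 kcal/mol, 1.4 kcal/mol from the 8.7 kcal/mol at B3LYP-D3(BJ)/def2-SVP: within that allowance.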